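In `COc1ccccc1[SiH2:6][C:7](C)=[O:5]>>COc1ccccc1[SiH2:6][O:5][C:7]C`, the bond Si6-O5 has to be made and the bond Si6-C7 has to be broken. The step drawn here, read from left to right, is a 1,2-shift of silicon from carbon to oxygen in an acylsilane. The reactant, `COc1ccccc1[SiH2:6][C:7](C)=[O:5]`, is a neutral silane whose silicon atom Si6 carries two hydrogens, a benzene ring and the carbonyl carbon C7. On that ring, a methoxy group stands ortho to Si6. C7 has three partners in the reactant: Si6, a methyl group and O5, to which it is joined by a double bond. O5 is terminal and bonded to C7 alone. The product, `C[C:7][O:5][SiH2:6]c1ccccc1OC`, is an isomer of the reactant, with O5 as a bridge between silicon and carbon. Si6 passes from C7 to O5, and O5 thereby gains a second partner. C7-O5 drops to a single bond. C7 is left with two partners, O5 and the methyl group, and it carries neither a hydrogen nor a formal charge. As drawn, it is a carbene carbon. The energies are electronic, in the gas phase; a reaction energy is the difference between the reactant and the product, each at its lowest located minimum; one set of geometries, optimised at B3LYP-D3(BJ)/def2-SVP, serves both levels. From B3LYP-D3(BJ)/def2-SVP to B3LYP-D3(BJ)/def2-TZVP this step's reaction energy goes from 33.9 kcal/mol to 30.9 kcal/mol; that is a shift of -3.0 kcal/mol. For this class (105 counted steps), the median shift is -3.7 kcal/mol, with eight of ten between -4.2 kcal/mol and -3.3 kcal/mol; among those counted, this step lies over that span. Given a further step of the class, take 3.7 kcal/mol off its reaction energy at B3LYP-D3(BJ)/def2-SVP to estimate the one at B3LYP-D3(BJ)/def2-TZVP, give or take 0.5 kcal/mol, that span's farthest reach from its median; what the margin covers is the shift's spread among the counted steps, not the error of either level. Worked on this step, 33.9 kcal/mol less 3.7 kcal/mol makes 30.2 kcal/mol, where B3LYP-D3(BJ)/def2-TZVP gives 30.9 kcal/mol; the difference, 0.7 kcal/mol, is outside the margin.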